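Bonds to make and break, labels as in `CC[C:4](=[CH2:7])[N-:5][N+:1]#[C:8]C>>CC[C:4]1=[N:5][N:1]=[C:8](C)[CH2:7]1`. As drawn, from left to right, this step is a 1,5-electrocyclisation of an N-vinyl nitrile imine.

Note to self: C8-C7 is the one bond that forms, and no bond breaks outright in the drawing. Everything else is a change of bond order along the same run of atoms. In the reactant that run is unbranched and has five atoms: C7, C4, N5, N1, C8. C7 is a methylene end, doubly bonded to C4. C4 carries the ethyl group and is singly bonded to N5. N5 has the formal negative charge and no substituent, only its two neighbours in the run. N1 has the formal positive charge and is triply bonded to C8. C8 is the other end of the run, with the methyl group and no hydrogen. The molecule is neutral overall, with its two opposite formal charges on neighbouring nitrogens.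

To join the two ends, C7 has to bond to C8. In the drawn product C4-C7 drops to a single bond and N5-C4 rises to a double bond. C8-N1 is triple as drawn in the reactant and double as drawn in the product. N5-N1 is drawn single on both sides.

New in the product is a five-membered ring, with no formal charges left. C7 keeps its two hydrogens and is now the saturated ring atom linking C4 and C8. Each nitrogen holds one double bond to carbon, while the ethyl group stays on C4 and the methyl group on C8.

The geometries come from B3LYP-D3(BJ)/def2-SVP; the barriers, electronic energies in the gas phase, count from the reactant at its lowest located minimum. 17.8 kcal/mol at B3LYP-D3(BJ)/def2-SVP, 16.3 kcal/mol at B3LYP-D3(BJ)/def2-TZVP: this step's barrier moves by -1.5 kcal/mol between the two. For that change the class's median is -1.2 kcal/mol over 100 steps computed alike; eight of ten lie between -1.5 kcal/mol and -0.8 kcal/mol; this step lies at the lower edge of that span. What to allow for on a next step of this class computed alike: 0.4 kcal/mol around the barrier at B3LYP-D3(BJ)/def2-SVP with the class's median added, as in eight of ten or more of these steps. On this step itself 17.8 kcal/mol with the median added gives 16.6 kcal/mol, 0.3 kcal/mol from the 16.3 kcal/mol at B3LYP-D3(BJ)/def2-TZVP: within that allowance; without the median added the miss is 1.5 kcal/mol; this step is itself among the 100 steps counted.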